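I take the step as drawn: `CC(=O)c1cc[n:4][c:7]([N:6]=[N+:5]=[N-:1])c1>>CC(=O)c1cc[n:4]2[c:7](c1)[n:6][n:5][n:1]2`. The forecaster thought at once of the lone pair on N4 reaching out for N1. The step drawn here, read from left to right, is an azide-tetrazole ring closure.

I read the left side. N4 is a nitrogen of a six-membered ring. C7 is its neighbour in that ring. C7 carries the azide chain N6, N5, N1. An acetyl group stands on the ring carbon across from N4. Now the right side. It keeps the six-membered ring and adds a five-membered ring fused to it. N4 and C7 are the shared atoms. N6, N5 and N1 complete the new ring. One bond forms: N4-N1.

I follow the forecaster's road now. The azide would have to turn N1 toward N4. The forecaster reasoned that the main cost would lie in bending the linear azide. It argued that a nucleophilic nitrogen would have to be forced onto a weakly electrophilic end. The forecaster thought the acetyl group should pull electron density away from N4 and should make N4 a weaker nucleophile. It reasoned that this should push the barrier up relative to an unsubstituted ring. It expected the acetyl group to destabilize the fused ring somewhat, with the same push on the barrier. From these costs the forecaster inferred a firm figure for the barrier.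

Then the geometry. The forecaster reasoned that N4-N1 at the saddle point should lie between its single-bond length in the product and the wider gap of the reactive open form. It assumed that the new bond would be partly formed and the azide partly bent. The forecaster concluded that the transition state would be central, resembling neither side.

Energy comes next. Barriers are counted from the reactant at its lowest located minimum; unless something else is named they are given in free energy (harmonic, 1 atm), in the gas phase, at ωB97M-V/def2-TZVP//B3LYP-D3(BJ)/def2-SVP. The step faces a barrier in free energy (harmonic, 1 atm) above the reactant at its lowest located minimum at ωB97M-V/def2-TZVP//B3LYP-D3(BJ)/def2-SVP in the gas phase that comes to 20.5 kcal/mol. The blind forecast of 23.0 kcal/mol for the barrier in free energy (harmonic, 1 atm) above the reactant at its lowest located minimum at ωB97M-V/def2-TZVP//B3LYP-D3(BJ)/def2-SVP in the gas phase was 2.5 kcal/mol too high. For the two sides I set down a reaction energy of -2.9 kcal/mol in free energy (harmonic, 1 atm) between the separate, relaxed molecules of the two sides at ωB97M-V/def2-TZVP//B3LYP-D3(BJ)/def2-SVP in the gas phase.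

Now the saddle point itself. It has a single imaginary frequency of 276i cm-1. The path runs in one stage.

On to the new bond. I start from the finished ring, where the calculation finds an N4-N1 distance of 1.35 Å at the product end of the path. Next stands an N4-N1 distance of 1.98 Å at the transition state. The forecast of 2.05 Å for N4-N1 was 0.07 Å too long, which counts as a hit.

I need one convention now. Bond orders are Wiberg bond orders in the IAO basis and charges are IAO charges, at B3LYP-D3(BJ)/def2-SVP. I begin with the two nitrogens that meet. The first pair is -0.30 e on N4 at the reactant end of the path beside -0.18 e on N4 at the transition state. The second pair is -0.12 e on N1 at the reactant end of the path beside -0.06 e on N1 at the transition state.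

How far have the bonds come? I line up N4-N1 with a bond order of 0.45, C7-N6 with a bond order of 1.18 and N5-N1 with a bond order of 2.10. N4-N1 stands at 36% of its change in bond order. On the look of the saddle point: the blind forecast that the transition state would be central does not hold: the saddle point is early.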